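Study note, reading the groups off the drawing before anything else: `COC(OC)[C:10]#[N+:1][N-:9][C:7](C)=[C:3](C)[CH3:2]>>COC(OC)/[CH:10]=[N:1]/[N:9]=[C:7](/C)[C:3](C)=[CH2:2]`.

The step drawn here, read from left to right, is a [1,6] shift of hydrogen from a methyl group, cis to the dipole on the far carbon of the vinyl group, to the nitrile carbon of an N-vinyl nitrile imine, giving an azine. This shift is one of two rival steps of this nitrile imine, and this calculation does not show it to beat the other, ring closure to a 4H-pyrazole.

The reactant `COC([C:10]#[N+:1][N-:9][C:7](C)=[C:3](C)[CH3:2])OC` carries a dimethoxymethyl group on C10, and C10 is triple-bonded to N1, which bears the formal plus charge. N1 is bonded to N9, which bears the formal minus charge. N9 is bonded to C7, a carbon with one methyl group, and C7 is double-bonded to C3. C3 carries two methyl groups; one of them is C2, with H2 among its three hydrogens. The product `[CH2:2]=[C:3](C)/[C:7](C)=[N:9]\[N:1]=[CH:10]\C(OC)OC` has no formal charges. H2 passes from C2 to C10: the H2-C2 bond breaks and the H2-C10 bond forms, and C10 ends up with one hydrogen beside the dimethoxymethyl group. C2-C3 rises to a double bond, giving a methylene end on C3. C7-N9 rises to a double bond, and C3-C7 drops to a single bond. N1-C10 goes from triple to double as drawn.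

The zero of every barrier is the reactant at its lowest located minimum; one level serves throughout, B3LYP-D3(BJ)/def2-SVP, and the energies are electronic; every structure stays as optimised in the gas phase; a solvent model changes the energy alone. In the gas phase this step's barrier is 19.9 kcal/mol; in a conductor-like polarizable continuum model of toluene it is 20.1 kcal/mol, and the shift is +0.2 kcal/mol. Looking at all 99 counted steps of this class, the same change of medium shifts the barrier by -0.3 kcal/mol in the median, and by -0.5 kcal/mol to -0.1 kcal/mol in eight of ten; this step is one of the counted; it lies above that span. When a further step of the class is taken up, its barrier in the gas phase less 0.3 kcal/mol stands for the one in the conductor-like model of toluene, the margin being 0.2 kcal/mol, the span's greatest distance from the median; what the margin covers is the shift's spread among the counted steps, not a model's error; more than half of the median shift is margin here (0.2 kcal/mol of 0.3 kcal/mol): the direction carries to a further step, the size much less so. On the present step 19.9 kcal/mol less 0.3 kcal/mol comes out at 19.6 kcal/mol, and the calculation in the conductor-like model of toluene has 20.1 kcal/mol; the gap, 0.5 kcal/mol, lies outside the margin; the barrier in the gas phase, left as it is, lies 0.2 kcal/mol from the value computed in the conductor-like model of toluene: nearer than the rule's estimate.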